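`C[N:3]([C:9](OCC#N)=[O:4])[Si:5](C)(C)C`

In both reactions a trimethylsilyl group moves from nitrogen to oxygen within one molecule. Si5 starts on N3, which also carries a methyl group and C9; C9 carries the carbonyl oxygen O4 and a second, singly bound oxygen. The new Si5-O4 bond forms and Si5-N3 breaks in the same step, while N3-C9 rises to a double bond and C9-O4 drops to a single bond.

What differs is the group on that second oxygen. The cyanomethyl member starts from `C[N:3]([C:9](=[O:4])OCC#N)[Si:5](C)(C)C`, the cyclopropyl member from `C[N:3]([C:9](=[O:4])OC1CC1)[Si:5](C)(C)C`. The varied group sits on neither Si5, N3 nor O4; the oxygen that bears it stands on C9, and the group is one atom removed from C9. How high is the barrier in each member? And does a group at that remove alter what happens around silicon?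

For the energies, unless something else is named, an energy here is an electronic energy at ωB97M-V/def2-TZVP on geometries from B3LYP-D3(BJ)/def2-SVP in the gas phase, and a barrier is counted from the reactant at its lowest located minimum. In the calculation, from the cyanomethyl member to the cyclopropyl member the barrier in electronic energy above the reactant at its lowest located minimum at ωB97M-V/def2-TZVP//B3LYP-D3(BJ)/def2-SVP in the gas phase goes down by 1.9 kcal/mol, from 23.4 kcal/mol to 21.5 kcal/mol.

Attention now turns to the transition state of each member, and the bond orders are of Wiberg's kind, in the IAO basis and the charges are IAO charges, at B3LYP-D3(BJ)/def2-SVP. How far has Si5-O4 come at the saddle point, and how far has Si5-N3 gone? What charge sits on Si5, on N3 and on O4, and how evenly do the bonds change? On these points, the two members are about the same in the mean share of their change in bond order that the two forming and breaking bonds have made, the charge on Si5, the charge on N3, the charge on O4 and the synchronicity, all at the transition state. Along the path of each reaction, the transition state is central in both members.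

Where the step ends comes next, with the silyl group on O4 and N3-C9 drawn double. As computed, the reaction energy in electronic energy between the separate, relaxed molecules of the two sides at ωB97M-V/def2-TZVP//B3LYP-D3(BJ)/def2-SVP in the gas phase for the cyanomethyl member, 9.2 kcal/mol, and that for the cyclopropyl member, 9.4 kcal/mol, are about the same.

Last comes the pair of barriers on the geometry's own level: the barrier in electronic energy above the reactant at its lowest located minimum at B3LYP-D3(BJ)/def2-SVP in the gas phase for the cyclopropyl member, 24.3 kcal/mol, is lower than that for the cyanomethyl member, 26.2 kcal/mol.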